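On seeing the two structures, the forecaster thought of the direction in which electrons should flow between them. The step as drawn is `CO/[CH:1]=[CH:3]\[CH:6]=[CH2:8].FC(F)C[CH:4]=[O:9]>>CO[C@@H:1]1[CH:3]=[CH:6][CH2:8][O:9][C@H:4]1CC(F)F`. The step drawn here, read from left to right, is a hetero-Diels-Alder reaction of a diene with a heterodienophile. Of the two molecules, partner A is `[CH2:8]=[CH:6]/[CH:3]=[CH:1]\OC`, which bears C1, C3, C6 and C8, and partner B is `[O:9]=[CH:4]CC(F)F`, which bears C4 and O9. C1 carries the methoxy group and C8 is a methylene end. C4 is the carbonyl carbon of the aldehyde and bears the difluoroethyl group, and O9 is its oxygen. The new bonds are C1-C4 and C8-O9. C3-C6 rises to a double bond, while C1-C3 and C6-C8 drop to single bonds, and C4-O9 drops to a single bond. The product holds a six-membered ring with one oxygen in it.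

The forecaster reasoned that the methoxy group should push electron density to C1, which is probably mistaken, as the group's π donation goes mainly to C3 and C8. It argued that the difluoroethyl group should make the aldehyde poor in electrons. It thought that electrons should therefore run from partner A into the carbonyl, with C1 as the most nucleophilic end (a mistake, since in this diene that end is C8) and C4 as the electrophilic end. The forecaster judged that this pairing should dominate the transition state. It expected C1-C4 to be well advanced, and it expected C8-O9 to lag, with the oxygen only loosely approaching C8. The forecaster guessed a length for each of the two new bonds on this picture, and it expected the bond to oxygen to be the longer one. It thought that a carbonyl should be a poor partner in this kind of addition. It reasoned that the methoxy group should still lower the cost appreciably, and the forecaster guessed a single figure for the barrier from that balance. The forecaster concluded that the transition state as a whole should be central, with its partial bonding balanced between the two bonds.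

Now the structure at the saddle point. The path examined here passes through an endo transition state, and the reacting atoms form a ring of six atoms. The optimised geometry has C1-C4 at 2.04 Å at the transition state. The forecast of 2.05 Å for C1-C4 came out 0.01 Å too long, which counts as a hit. The bond to oxygen stands with C8-O9 at 2.00 Å. The forecast of 2.55 Å for C8-O9 came out 0.55 Å too long. At the other end of the path stand C1-C4 at 1.54 Å at the product end of the path and C8-O9 at 1.41 Å.

Lengths alone leave open how far the bonding has travelled, so the electronic structure of the saddle point is the next thing to read. The bond orders are of Wiberg's kind, in the IAO basis and the charges are IAO charges, at B3LYP-D3(BJ)/def2-SVP. The bond order of C1-C4 at the transition state, 0.47, is larger than that of C8-O9, 0.40. Within the carbon chain of partner A, the same geometry shows a C3-C6 bond order of 1.47 at the transition state, a C1-C3 bond order of 1.29 and a C6-C8 bond order of 1.42. The carbonyl of partner B shows a C4-O9 bond order of 1.41. C1-C4 stands at 48% of its change in bond order, and C8-O9 stands at 41% of its change in bond order. On average the two forming bonds stand at 45% of their change in bond order. The blind forecast that the transition state would be central holds: this is a central transition state. The path runs in one stage.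

The discussion now turns to energy. Unless something else is named, barriers are counted from the separated molecules and given in electronic energy, in the gas phase, at ωB97X-D/def2-TZVP//B3LYP-D3(BJ)/def2-SVP. The frontier orbitals of the separated partners come into view here. Partner A has the HOMO of partner A at -5.6 eV at B3LYP-D3(BJ)/def2-SVP and the LUMO of partner A at -0.6 eV at B3LYP-D3(BJ)/def2-SVP. Partner B has the HOMO of partner B at -7.3 eV at B3LYP-D3(BJ)/def2-SVP and the LUMO of partner B at -1.1 eV at B3LYP-D3(BJ)/def2-SVP. The gap from the HOMO of partner A to the LUMO of partner B at B3LYP-D3(BJ)/def2-SVP, 4.4 eV, is smaller than the gap from the HOMO of partner B to the LUMO of partner A at B3LYP-D3(BJ)/def2-SVP, 6.8 eV.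

Reaching the saddle point asks both molecules to change shape. The electronic distortion energy of partner B at B3LYP-D3(BJ)/def2-SVP in the gas phase, 17.9 kcal/mol, is smaller than that of partner A, 31.5 kcal/mol. Opposite this cost the calculation places an electronic interaction energy of -27.2 kcal/mol between the two distorted partners at the transition state at B3LYP-D3(BJ)/def2-SVP in the gas phase. The overall step, taken from end to end, comes to a -24.5 kcal/mol reaction energy between the separate, relaxed molecules of the two sides, in electronic energy at ωB97X-D/def2-TZVP//B3LYP-D3(BJ)/def2-SVP in the gas phase.

Two solvent shifts belong to the account of the climb. At B3LYP-D3(BJ)/def2-SVP, in electronic energy, the SMD (solvation model based on density) continuum model of toluene in place of the gas phase raises the barrier, counted from the separated molecules, by 1.7 kcal/mol. At B3LYP-D3(BJ)/def2-SVP, in electronic energy, the SMD (solvation model based on density) continuum model of acetonitrile in place of the gas phase raises the barrier, counted from the separated molecules, by 3.3 kcal/mol.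

Last comes the height of the barrier itself, set out across the levels examined. On the geometries optimised at B3LYP-D3(BJ)/def2-SVP, the saddle point's and those of the minima on both sides, the barrier in electronic energy above the separated molecules in the gas phase comes to 22.3 kcal/mol at B3LYP-D3(BJ)/def2-SVP, 30.8 kcal/mol at B3LYP/6-31G(d), 23.0 kcal/mol at M06-2X/6-31G(d), 28.7 kcal/mol at ωB97X-D/6-311+G(d,p) and 31.0 kcal/mol at ωB97X-D/def2-TZVP. The blind forecast of 24.0 kcal/mol for the barrier in electronic energy above the separated molecules at ωB97X-D/def2-TZVP//B3LYP-D3(BJ)/def2-SVP in the gas phase came out 7.0 kcal/mol too low.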